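Which way round does the three-atom molecule add to this alkene, and how high is the barrier for each orientation?

Let us begin with what is drawn. The alkene is `C[C:2](C1CC1)=[CH2:9]`. Its C2 carries a methyl group and a cyclopropyl group, and its other end, C9, is a bare methylene carbon. The partner is `[N-:4]=[N+:6]=[O:5]`, a chain of three atoms: N4 at one end, N6 in the middle and O5 at the other end. The new bonds run from the two ends of that chain to the two alkene carbons, and there are two ways to pair them.

On the substituted carbon at nitrogen path, the reaction is `[N-:4]=[N+:6]=[O:5].C[C:2](C1CC1)=[CH2:9]>>C[C@@:2]1(C2CC2)[N:4]=[N:6][O:5][CH2:9]1`. Here O5-C9 forms and N4-C2 forms. On the substituted carbon at oxygen path, the reaction is `[N-:4]=[N+:6]=[O:5].C[C:2](C1CC1)=[CH2:9]>>C[C@@:2]1(C2CC2)[O:5][N:6]=[N:4][CH2:9]1`. Here O5-C2 forms and N4-C9 forms. On either path O5-N6 drops to a single bond, and so does the bond between C2 and C9.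

What would one predict from these structures alone? The forecaster reasoned that N4 would be the accepting end of the chain. It reasoned that the alkene would donate from its occupied pi orbital, with the largest lobe on C9 because the methyl and cyclopropyl groups push density there. The forecaster expected that N4 would reach for C9 as the controlling event. A positive charge left on C2 would then be well tolerated on a carbon carrying those two groups. The reverse pairing would leave that charge on the bare C9, where neither group could help. The forecaster expected that the substituted carbon at oxygen path would have the lower barrier, by a clear but moderate margin.

For the energies, unless something else is named, an energy here is an electronic energy at ωB97M-V/def2-TZVP on geometries from B3LYP-D3(BJ)/def2-SVP in the gas phase and a barrier is counted from the separated molecules. The blind forecast that the substituted carbon at oxygen path would have the lower barrier holds: the barrier in electronic energy above the separated molecules at ωB97M-V/def2-TZVP//B3LYP-D3(BJ)/def2-SVP in the gas phase on the substituted carbon at oxygen path, 27.3 kcal/mol, is lower than that on the substituted carbon at nitrogen path, 30.0 kcal/mol. On the size of the gap, the blind forecast of 3.0 kcal/mol for the gap by which the substituted carbon at oxygen path would lie below the other, both barriers taken in electronic energy above the separated molecules at ωB97M-V/def2-TZVP//B3LYP-D3(BJ)/def2-SVP in the gas phase, came out 0.3 kcal/mol too large, which counts as a hit. The substituted carbon at oxygen path is favoured over the substituted carbon at nitrogen path, of the paths computed; the barrier in electronic energy above the separated molecules at ωB97M-V/def2-TZVP//B3LYP-D3(BJ)/def2-SVP in the gas phase of the substituted carbon at nitrogen path lies 2.7 kcal/mol above that of the substituted carbon at oxygen path.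

Now to the saddle points themselves, where the reacting atoms form a ring of five atoms on each path. Charges come up below, and bond orders are Wiberg bond orders in the IAO basis and charges are IAO charges, at B3LYP-D3(BJ)/def2-SVP. Read the two forming bonds on each path. One saddle point has 2.05 Å for O5-C9 and 2.04 Å for N4-C2 at the transition state of the substituted carbon at nitrogen path, and the transition state of the substituted carbon at nitrogen path is central. The other has 2.17 Å for O5-C2 and 1.99 Å for N4-C9 at the transition state of the substituted carbon at oxygen path, and the transition state of the substituted carbon at oxygen path is early.

Now the two ends of the chain. At the oxygen end, the charge on O5 at the transition state of the substituted carbon at nitrogen path, -0.28 e, is more positive than that at the transition state of the substituted carbon at oxygen path, -0.32 e. At the nitrogen end, the charge on N4 at the transition state of the substituted carbon at oxygen path, -0.17 e, and that at the transition state of the substituted carbon at nitrogen path, -0.18 e, are about the same.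

Each path closes its own ring, `C[C@]1(C2CC2)CON=N1` on the substituted carbon at nitrogen path and `C[C@]1(C2CC2)CN=NO1` on the substituted carbon at oxygen path. The reaction energy in electronic energy between the separate, relaxed molecules of the two sides at ωB97M-V/def2-TZVP//B3LYP-D3(BJ)/def2-SVP in the gas phase on the substituted carbon at oxygen path, -14.7 kcal/mol, is lower than that on the substituted carbon at nitrogen path, -12.7 kcal/mol. One comparison remains: the barrier in electronic energy above the separated molecules at B3LYP-D3(BJ)/def2-SVP in the gas phase on the substituted carbon at oxygen path, 21.5 kcal/mol, is lower than that on the substituted carbon at nitrogen path, 24.7 kcal/mol.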